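How high is the barrier of this step, and which of its several numbers should I quote?

Start with the drawing: `FC(F)(F)[C@H:6]([C@H:3](F)[CH:8]=[CH2:9])[CH:4]=[CH2:1]>>FC(F)(F)/[CH:6]=[CH:4]/[CH2:1][CH2:9]/[CH:8]=[CH:3]\F`. C3 carries a fluorine and C6 a trifluoromethyl group, these two carbons are joined to each other, and each bears a vinyl group: C3 the one made of C8 and C9, C6 the one made of C4 and C1. Reading across, C9-C1 forms and C3-C6 breaks, while C8-C3 and C6-C4 each rise to a double bond, and C9-C8 and C4-C1 each drop to a single bond. As drawn, from left to right, this step is a Cope rearrangement. At the transition state the reacting atoms form a ring of six atoms, and its shape is the chair.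

The forecaster reasoned from the unsubstituted parent rearrangement. It argued that fluorine on C3 and the trifluoromethyl group on C6 should weaken the breaking bond through inductive polarization. It also argued that a lengthening bond should ease the contact between the two substituents on adjacent carbons. It expected both effects to lower the barrier relative to the parent. The forecaster judged that the two internal alkenes of the product should be more stable than the two terminal alkenes of the reactant. It thought that fluorine and the trifluoromethyl group should prefer saturated carbons over vinylic ones, and that this should partly cancel the gain. It concluded that the step should run downhill.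

To put a height on this, we need a convention: unless something else is named, an energy here is an electronic energy at ωB97M-V/def2-TZVP on geometries from B3LYP-D3(BJ)/def2-SVP in the gas phase and a barrier is counted from the reactant at its lowest located minimum. The saddle point stands at a 37.8 kcal/mol barrier above the reactant at its lowest located minimum, in electronic energy at ωB97M-V/def2-TZVP//B3LYP-D3(BJ)/def2-SVP in the gas phase. The blind forecast of 31.0 kcal/mol for the barrier in electronic energy above the reactant at its lowest located minimum at ωB97M-V/def2-TZVP//B3LYP-D3(BJ)/def2-SVP in the gas phase proved 6.8 kcal/mol too low.

Now go through the kinds of energy, one at a time. With zero-point energy in the count, the figure is a 37.2 kcal/mol barrier above the reactant at its lowest located minimum, in electronic energy with zero-point energy at ωB97M-V/def2-TZVP//B3LYP-D3(BJ)/def2-SVP in the gas phase. Enthalpy comes next, with a 36.4 kcal/mol barrier above the reactant at its lowest located minimum, in enthalpy at ωB97M-V/def2-TZVP//B3LYP-D3(BJ)/def2-SVP in the gas phase. Free energy then gives a 39.1 kcal/mol barrier above the reactant at its lowest located minimum, in free energy (harmonic, 1 atm) at ωB97M-V/def2-TZVP//B3LYP-D3(BJ)/def2-SVP in the gas phase.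

The treatment of low modes after Grimme gives each vibration an entropy between that of a harmonic oscillator and that of a free rotor, the closer to the rotor the softer the vibration, while zero-point energy and enthalpy stay harmonic. That treatment yields a 38.3 kcal/mol barrier above the reactant at its lowest located minimum, in free energy (low modes after Grimme, 1 atm) at ωB97M-V/def2-TZVP//B3LYP-D3(BJ)/def2-SVP in the gas phase. Changing the standard state leaves us with a 39.1 kcal/mol barrier above the reactant at its lowest located minimum, in free energy (harmonic, 1 M) at ωB97M-V/def2-TZVP//B3LYP-D3(BJ)/def2-SVP in the gas phase. Its low-mode counterpart is a 38.3 kcal/mol barrier above the reactant at its lowest located minimum, in free energy (low modes after Grimme, 1 M) at ωB97M-V/def2-TZVP//B3LYP-D3(BJ)/def2-SVP in the gas phase.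

There remains the starting point of the count. The path itself offers a zero of its own, with a 37.8 kcal/mol barrier above the minimum at the reactant end of the path, in electronic energy at ωB97M-V/def2-TZVP//B3LYP-D3(BJ)/def2-SVP in the gas phase.

Now to where the step leads. On the energy of the whole step, the blind forecast of -6.0 kcal/mol for the reaction energy in electronic energy between the reactant and the product, each at its lowest located minimum at ωB97M-V/def2-TZVP//B3LYP-D3(BJ)/def2-SVP in the gas phase proved 4.7 kcal/mol too low. The step shows a -1.3 kcal/mol reaction energy between the reactant and the product, each at its lowest located minimum, in electronic energy at ωB97M-V/def2-TZVP//B3LYP-D3(BJ)/def2-SVP in the gas phase. The calculation also has a -2.0 kcal/mol reaction energy between the minima at the two ends of the path, in electronic energy at B3LYP-D3(BJ)/def2-SVP in the gas phase. The path ends with a -1.3 kcal/mol reaction energy between the minima at the two ends of the path, in electronic energy at ωB97M-V/def2-TZVP//B3LYP-D3(BJ)/def2-SVP in the gas phase.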